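In `C[NH:9]/[N:3]=[C:5](\N)O`, N9 carries a methyl group and the hydrogen H9 and is bonded to N3. N3 is doubly bonded to C5, and C5 bears an amino group and a hydroxyl group. The partner `N=[C:2]=[NH:8]` has a central carbon, C2, held by double bonds between two nitrogen atoms, each with one hydrogen; N8 is one of them. The product is `[H]/N=[C:2](/[NH2:8])[C:5](N)(O)/[N:3]=[N:9]/C`.

Reading the two sides against each other gives the changes. The bond C5-C2 forms and the bond N8-H9 forms, while N9-H9 breaks. C2-N8 drops to a single bond, C5-N3 drops to a single bond, and N3-N9 rises to a double bond. At the saddle point the reacting atoms form a ring of six atoms: H9, N9, N3, C5, C2 and N8. The saddle point and the minima on both sides of it were optimised at B3LYP-D3(BJ)/def2-SVP; every other level treated below is a single point on those geometries.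

Two questions are open. How high is the barrier of this step? By how much does its value differ between the geometry's own level and each of the two other levels? On conventions, what follows is electronic energy at B3LYP-D3(BJ)/def2-SVP in the gas phase wherever nothing else is named, with each barrier counted from the separated molecules.

The shifts come before the barriers themselves. For this saddle point, set against B3LYP-D3(BJ)/def2-SVP, M06-2X/def2-TZVP//B3LYP-D3(BJ)/def2-SVP raises the barrier, counted from the separated molecules, by 11.0 kcal/mol, both in electronic energy in the gas phase. For the remaining level, set against B3LYP-D3(BJ)/def2-SVP, ωB97M-V/def2-TZVP//B3LYP-D3(BJ)/def2-SVP raises the barrier, counted from the separated molecules, by 12.4 kcal/mol, both in electronic energy in the gas phase.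

As for the barriers in the same order of levels, on the geometries optimised at B3LYP-D3(BJ)/def2-SVP, the saddle point's and those of the minima on both sides, the barrier in electronic energy above the separated molecules in the gas phase comes to 26.5 kcal/mol at B3LYP-D3(BJ)/def2-SVP, 37.5 kcal/mol at M06-2X/def2-TZVP and 39.0 kcal/mol at ωB97M-V/def2-TZVP.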